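`C[C:8]1=[C:9](Cc2ccccc2)[C:2](=O)[C:3](=[O:5])[N:7]1C`

Look at the drawing for what sits on the reacting atoms: a methyl group on N7, a methyl group on C8, a benzyl group on C9, a carbonyl oxygen on C2, and O5 as the carbonyl oxygen on C3. The reaction as drawn is `C[C:8]1=[C:9](Cc2ccccc2)[C:2](=O)[C:3](=[O:5])[N:7]1C>>C/[C:8]([C:9](Cc1ccccc1)=[C:2]=O)=[N:7]\C.[C-:3]#[O+:5]`. As drawn, from left to right, this step is a loss of carbon monoxide from a pyrrole-2,3-dione to an imidoylketene.

The starting molecule, `C[C:8]1=[C:9](Cc2ccccc2)[C:2](=O)[C:3](=[O:5])[N:7]1C`, is a five-membered ring made of N7, C8, C9, C2 and C3. The ring has one carbon-carbon double bond, C9-C8, and its two carbonyl carbons, C2 and C3, are joined to each other. C3 is also joined to N7: that end of the ring is an amide. The other ring bond from N7 goes to C8, the carbon that carries a methyl group and forms one end of the double bond. The phenyl ring of the benzyl group stands one methylene away from C9, and none of its bonds changes.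

Two ring bonds break, N7-C3 and C3-C2. C3 leaves the ring with O5 still on it, and that pair is the carbon monoxide on the right, `[C-:3]#[O+:5]`, in which C3-O5 rises to a triple bond. The rest opens into the chain `C/[N:7]=[C:8](\C)[C:9](=[C:2]=O)Cc1ccccc1`. N7-C8 rises to a double bond, and N7 and C8 each bear a methyl group. C9-C8 drops to a single bond. C2-C9 rises to a double bond: C9 bears the benzyl group, and C2, double-bonded to its oxygen as well, is the middle carbon of a ketene.

Both barriers are electronic energies in the gas phase, counted from the reactant at its lowest located minimum, on geometries from B3LYP-D3(BJ)/def2-SVP. -5.5 kcal/mol: by so much this step's barrier moves from B3LYP-D3(BJ)/def2-SVP, 50.8 kcal/mol, to B3LYP-D3(BJ)/def2-TZVP, 45.3 kcal/mol. Its class, 84 steps computed alike, has a median of -4.9 kcal/mol for that change, with eight of ten from -5.8 kcal/mol to -4.6 kcal/mol: this step lies inside that span. The barrier at B3LYP-D3(BJ)/def2-SVP with the class's median added came within 0.9 kcal/mol of the barrier at B3LYP-D3(BJ)/def2-TZVP in eight of ten or more of these steps: allow for as much on a next step of the class. Tried on this step: 45.9 kcal/mol expected, 45.3 kcal/mol found at B3LYP-D3(BJ)/def2-TZVP: off by 0.6 kcal/mol, inside the allowance.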